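`O=[C:8]1[CH2:4][C:3](c2cccc(Cl)c2)=[C:9](Cl)[CH2:1][O:7]1>>O=[C:8]=[O:7].Clc1cccc([C:3](=[CH2:4])[C:9](Cl)=[CH2:1])c1`

`O=C[C:3]1=[C:9](Cl)[CH2:1][O:7][C:8](=O)[CH2:4]1>>O=C[C:3]([C:9](Cl)=[CH2:1])=[CH2:4].O=[C:8]=[O:7]`

Each of the two reactions drawn here, read from left to right, is a retro-hetero-Diels-Alder loss of carbon dioxide from a 3,6-dihydro-2-pyranone to a diene.

The single change between the two structures is the group on C3: the 3-chlorophenyl member carries a chlorinated benzene ring there, and the formyl member carries an aldehyde group, bonded through its carbonyl carbon. The remainder of the two reactants is identical. Each reactant is a six-membered cyclic ester, with one oxygen atom and five carbon atoms in the ring. The carbonyl carbon C8 is bonded to the ring oxygen O7 and to the methylene carbon C4. C4 is bonded to C3, C3 is double-bonded to C9, and C9 bears a chlorine atom. C9 is bonded to the methylene carbon C1, and C1 is bonded to O7. In both reactions two bonds break, C4-C8 and C1-O7. C3-C9 drops to a single bond, while C4-C3 and C9-C1 each rise to a double bond, and O7-C8 rises to a double bond as well. The varied group sits on C3, an atom that keeps all its ring neighbours and is directly bonded to C4, one end of the breaking bond C4-C8. The products of each reaction are carbon dioxide, made up of C8, O7 and the carbonyl oxygen, and an open-chain diene with double bonds C4-C3 and C9-C1, bearing chlorine on C9 and the varied group on C3.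

Two barriers that lie 1.0 kcal/mol or less apart count as too close to call; one set of geometries, from B3LYP-D3(BJ)/def2-SVP, serves both levels; every barrier below is an electronic energy in the gas phase; a barrier means, for both members, the height above the reactant at its lowest located minimum.

For the 3-chlorophenyl member the barrier at M06-2X/def2-TZVP is 47.4 kcal/mol, for the formyl member it is 54.8 kcal/mol; the 3-chlorophenyl member's is the lower by 7.4 kcal/mol.

The 3-chlorophenyl member's barrier stands at 45.5 kcal/mol and the formyl member's at 53.1 kcal/mol at ωB97M-V/def2-TZVP: the two lie 7.6 kcal/mol apart, and the 3-chlorophenyl member has the lower barrier.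

The barriers move by -1.9 kcal/mol for the 3-chlorophenyl member and by -1.7 kcal/mol for the formyl member between M06-2X/def2-TZVP and ωB97M-V/def2-TZVP; taken as the formyl member's barrier less the 3-chlorophenyl member's, the gap is +7.4 kcal/mol at M06-2X/def2-TZVP and +7.6 kcal/mol at ωB97M-V/def2-TZVP, a move of 0.2 kcal/mol.

Across 387 counted pairs of 306 reactions in this class, 1.5 kcal/mol is the median size of a barrier's move and 0.2 kcal/mol that of a gap's; eight of ten gaps move by 0.4 kcal/mol or less; where the gap is called at M06-2X/def2-TZVP, in 255 pairs, the order holds at ωB97M-V/def2-TZVP in 243, turns in none and is too close to call in 12; the count takes in this pair too.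

Where a further pair of the class comes in, the estimate of the gap at ωB97M-V/def2-TZVP is the gap at M06-2X/def2-TZVP, to within 0.4 kcal/mol in eight cases of ten; against a gap's 0.2 kcal/mol, a barrier's own median move is 1.5 kcal/mol: twice as much or more; the 0.4 kcal/mol comes from the spread of the gaps' moves and says nothing of the error of either level.

For this pair the gap's move is 0.2 kcal/mol: within the 0.4 kcal/mol that covers eight cases of ten; and the order stands: the lower barrier is the 3-chlorophenyl member's at M06-2X/def2-TZVP and at ωB97M-V/def2-TZVP.

How often such an estimate holds was counted on some computed cases of the class; for further cases it may hold less often.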